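The ring `[cH:11]1[cH:10][cH:7][n:9][n:8][cH:3]1` carries one hydrogen on each of C3 and C7, the two carbons that react. Each has a ring nitrogen beside it: N8 next to C3, N9 next to C7. In `C[C:2](C)=[CH2:1]`, C2 bears two methyl groups and C1 is a methylene end. The drawn product is `C[C:2]1(C)[C@@H:3]2[CH:11]=[CH:10][C@@H:7]([N:9]=[N:8]2)[CH2:1]1`.

Which bonds change? Two bonds must form, C7-C1 and C3-C2. C1-C2 drops to a single bond, while N9-N8 and C11-C10 each rise to a double bond. The step drawn here, read from left to right, is a Diels-Alder reaction of an azine with an alkene or allene.

How high is the barrier on the way there, and what does that number count? A convention comes along with any energy: the level is ωB97M-V/def2-TZVP//B3LYP-D3(BJ)/def2-SVP in the gas phase, the energies are given in electronic energy and a barrier is counted from the separated molecules, unless something else is named. On that footing the calculation finds a 27.6 kcal/mol barrier at ωB97M-V/def2-TZVP//B3LYP-D3(BJ)/def2-SVP in the gas phase, in electronic energy, above the separated molecules.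

From where else can the count begin? The two partners can also be taken as the complex they form, and that zero yields a 32.0 kcal/mol barrier at ωB97M-V/def2-TZVP//B3LYP-D3(BJ)/def2-SVP in the gas phase, in electronic energy, above the complex of the two partners.

How far apart do the two zeros lie? Counted from the complex of the two partners the barrier in electronic energy at B3LYP-D3(BJ)/def2-SVP in the gas phase is 6.3 kcal/mol higher than counted from the separated molecules. One caution: in a basis of this size each partner borrows the other's basis functions once the two are close, which lowers the complex and the transition state by a few kcal/mol against the separated molecules (basis-set superposition).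

What happens when the same structures are taken through other levels? The barrier in electronic energy above the separated molecules in the gas phase, always with the saddle point and the minima on both sides as optimised at B3LYP-D3(BJ)/def2-SVP, comes to 24.4 kcal/mol at B3LYP-D3(BJ)/def2-SVP, 28.4 kcal/mol at B3LYP-D3(BJ)/def2-TZVP, 28.0 kcal/mol at ωB97X-D/6-311+G(d,p), 30.3 kcal/mol at ωB97X-D/def2-TZVP and 27.6 kcal/mol at ωB97M-V/def2-TZVP.

What is each shift against the level of the geometries? Going from B3LYP-D3(BJ)/def2-SVP to B3LYP-D3(BJ)/def2-TZVP//B3LYP-D3(BJ)/def2-SVP, in electronic energy in the gas phase, raises the barrier, counted from the separated molecules, by 4.0 kcal/mol. Next, going from B3LYP-D3(BJ)/def2-SVP to ωB97X-D/6-311+G(d,p)//B3LYP-D3(BJ)/def2-SVP, in electronic energy in the gas phase, raises the barrier, counted from the separated molecules, by 3.6 kcal/mol. For the remaining pairing, going from B3LYP-D3(BJ)/def2-SVP to ωB97X-D/def2-TZVP//B3LYP-D3(BJ)/def2-SVP, in electronic energy in the gas phase, raises the barrier, counted from the separated molecules, by 5.9 kcal/mol.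

What becomes of the count once a continuum surrounds the molecules? With one model, the barrier, counted from the separated molecules, rises by 1.4 kcal/mol on the way from the gas phase into a conductor-like polarizable continuum model of acetonitrile, at B3LYP-D3(BJ)/def2-SVP, in electronic energy. With a second model of this solvent, the barrier, counted from the separated molecules, rises by 1.5 kcal/mol on the way from the gas phase into the SMD (solvation model based on density) continuum model of acetonitrile, at B3LYP-D3(BJ)/def2-SVP, in electronic energy. Turning to the other solvent, the barrier, counted from the separated molecules, moves by 0.8 kcal/mol on the way from the gas phase into a conductor-like polarizable continuum model of toluene, at B3LYP-D3(BJ)/def2-SVP, in electronic energy: the two values count as about the same. Its second model gives a further answer: the barrier, counted from the separated molecules, rises by 1.3 kcal/mol on the way from the gas phase into the SMD (solvation model based on density) continuum model of toluene, at B3LYP-D3(BJ)/def2-SVP, in electronic energy.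

Where does the step lead? The path shows a reaction energy of -0.2 kcal/mol at B3LYP-D3(BJ)/def2-SVP in the gas phase, in electronic energy, between the minima at the two ends of the path. The step has a reaction energy of -6.6 kcal/mol at ωB97M-V/def2-TZVP//B3LYP-D3(BJ)/def2-SVP in the gas phase, in electronic energy, between the minima at the two ends of the path.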